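At what point of its path does the saddle point of the step `C/[CH:7]=[CH:9]/[CH2:4][O:5]/[CH:2]=[CH:6]\C1CC1>>C[C@H:7]([CH:9]=[CH2:4])[C@@H:6](C1CC1)[CH:2]=[O:5]` lie, and where does that place the step among the others of its class?

The drawn structures show which groups stand on the reacting atoms. C7 bears a methyl group and one hydrogen, and its double-bond partner C9 bears one hydrogen. C4 is a methylene carbon, joined to C9 and to the ether oxygen O5. O5 links C4 to C2, and C2 bears one hydrogen. C6, the double-bond partner of C2, bears the cyclopropyl group and one hydrogen. The six reacting atoms thus make up a chain: C7, C9, C4, O5, C2, C6. Two substituents stand on this chain, the methyl group at the C7 end and the cyclopropyl group at the C6 end, while C9, C4 and C2 carry only hydrogen besides their chain neighbours. As drawn, the double bond between C7 and C9 is trans, with the methyl group and C4 on opposite sides. The double bond between C2 and C6 is cis, with O5 and the cyclopropyl group on the same side.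

As drawn, from left to right, this step is a Claisen-type [3,3]-sigmatropic rearrangement of an allyl vinyl or allyl aryl ether, sulfide or amine.

The reactant is an ether with two carbon-carbon double bonds. The product is an aldehyde with one carbon-carbon double bond, in a terminal vinyl group. The two ends of the chain meet: C6-C7 forms, a new carbon-carbon bond between the two atoms that carry the substituents. O5-C4 breaks, and the ether linkage is gone. The other four bonds of the chain change order. C2-O5 rises to a double bond, which gives the aldehyde group. C4-C9 rises to a double bond, which gives the vinyl group with C4 as its methylene end. C6-C2 drops to a single bond, and C9-C7 drops to a single bond. In the product, C6 bears the cyclopropyl group, the aldehyde group, C7 and one hydrogen, and C7 bears the methyl group, the vinyl group, C6 and one hydrogen. Both are stereocentres as drawn. At the saddle point the six reacting atoms form a ring, in the shape of a chair.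

Counted from the minimum at the reactant end of the path, the energies are electronic, at B3LYP-D3(BJ)/def2-SVP in the gas phase; how far a bond has come is measured by the share made of its change in Wiberg bond order from end to end of the path. This step's barrier is 25.6 kcal/mol and its reaction energy -13.0 kcal/mol. At the saddle point C6-C7 measures 2.45 Å (bond order 0.27) and O5-C4 measures 2.02 Å (bond order 0.36). 45%: so far, on the mean, the two forming and breaking bonds have come at the saddle point; over 2,117 steps of the class, computed alike, the median is 44%, and the middle eight tenths run from 37% to 54%: this step lies inside that span. Of these steps the half with a reaction energy of -16.3 kcal/mol or under has its saddle points at a median of 41%, the other half at 46%: in this class the bonds have come less far at the saddle points of the more downhill steps; this step is of the less downhill half. Beside two other classes computed alike, from the most downhill on, each with its median reaction energy and the median of how far the bonds have come at its saddle points: 166 steps of the kind an intramolecular Diels-Alder reaction: -36.3 kcal/mol, 35%; this step's own class, 2,117 steps: -16.3 kcal/mol, 44%; 152 steps of the kind a [1,5]-sigmatropic shift of a silyl group around a cyclopentadiene ring: +1.4 kcal/mol, 51%. A next step of this step's class has 10 points to allow for around the class's median: eight of ten or more of its steps keep within that; less far the more downhill that next step is.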